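`c1(ccc(OC)cc1)-c1[n:3][c:1](sc1-c1ccc(cc1)OC)[C:5]([N:2]1[CH2:6]COC[CH2:7]1)=[O:4]`

A thiazole ring and a morpholine ring are joined through a carbonyl group: C1 of the thiazole bonds to C5, C5 bonds to N2 of the morpholine, and O4 sits on C5. The remaining ring carbons of the thiazole each carry a methoxyphenyl ring. The structure is `c1(ccc(OC)cc1)-c1[n:3][c:1](sc1-c1ccc(cc1)OC)[C:5]([N:2]1[CH2:6]COC[CH2:7]1)=[O:4]`. No bond forms or breaks: this is a turn about the carbon-nitrogen bond of a tertiary amide. The moving part is C5-N2, about which the morpholine ring turns relative to the carbonyl group and the thiazole. Energies and geometries were obtained with OrbMol v2, a neural network potential.

The forecaster took the barrier to be essentially the donation from N2 into the carbonyl lost on turning, plus any change in crowding, and, with C6 and C7 as equivalent methylenes swapping places, pictured a nearly symmetric profile with no net energy change. The thiazole, pulled on by N3 and the sulfur, was judged to make C5 a better acceptor, which pushed the barrier up a little. Against that the forecaster set the inductive pull of the morpholine oxygen on N2, the crowding between the ring methylenes and the thiazole in the starting amide, and fuller conjugation of the thiazole with the carbonyl at the saddle point, all of which pulled the barrier down. The distant methoxyphenyl groups were given almost no influence. With nothing around the molecule in the gas phase to support the more polar amide, the barrier was placed below the usual values for amides. At the transition state N2 was pictured as pyramidalising and the axis as stretching well past its starting length.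

The measure is gas-phase electronic energy, from the first minimum, if nothing else is said. The calculation returns a barrier of 15.4 kcal/mol in electronic energy. A single starting conformer stands behind the barrier. The same path carries a free energy barrier of 15.5 kcal/mol at 298 K (low modes after Grimme). For the barrier in electronic energy the forecast came to 14.5 kcal/mol, 0.9 kcal/mol too low. End minus start is -0.1 kcal/mol in electronic energy, too little to call one the lower. In free energy at 298 K, the end minus the start is -0.1 kcal/mol. The potential mimics ωB97M-V with def2-TZVPD.

The geometry along the path runs as follows. At the outset C7 stands on the side of O4, and at the finish C6 does. The drawing makes C7 and C6 equivalent: the two ends differ only in how the rest is folded. The dihedral angle O4-C5-N2-C7 runs from about 0° through 61° at the top to about 165°. The torsion angle O4-C5-N2-C6 moves from about -165° at the outset to -62° at the top and to about 0° at the finish. At the top both groups on N2 lean toward O4, one on each face of the carbonyl plane. C5-N2 is 1.35 Å at the outset, 1.43 Å at the top and 1.36 Å at the finish. For the axis at the transition state the forecast was 1.45 Å, 0.02 Å too long. At the top the sum of the three bond angles at N2 comes to about 335°; it is 359° at the outset and 358° at the finish. Just one of the two paths over the top was computed. C5-O4 is 1.21 Å at the top, against 1.22 Å at the outset and 1.22 Å at the finish. At the outset C5-C1 is 1.50 Å, at the top 1.48 Å, at the finish 1.50 Å. The tilt about C1-C5, counted from flat, goes from about 10° at the outset to about 0° at the top and to about 20° at the finish.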